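`COC[C:1](COC)=[C:9]=O.[CH:4]#[CH:6]`

Question: which of the bonds C1-C6, C9-C4, C1-C9 and C4-C6 are made and which change their order in `COC[C:1](COC)=[C:9]=O.[CH:4]#[CH:6]>>COC[C:1]1(COC)[C:9](=O)[CH:4]=[CH:6]1`, and what stands at the reacting atoms?

The step drawn here, read from left to right, is a [2+2] cycloaddition of a ketene with an alkyne to a cyclobutenone.

Two bonds form: C1-C6 and C9-C4, each joining an atom of the ketene to an atom of the alkyne. C1-C9, the carbon-carbon double bond of the ketene, drops to a single bond. C4-C6, the triple bond of the alkyne, stands as a double bond on the product side. No pair of atoms parts company. On the left stand two molecules. The ketene `COC[C:1](=[C:9]=O)COC` is a chain of C1, C9 and oxygen, with C9 as the middle atom, doubly bonded to both neighbours, and C1 carrying two methoxymethyl groups. The alkyne `[CH:4]#[CH:6]` is ethyne, and C4 and C6 each carry one hydrogen. On the right stands one molecule, the cyclobutenone `COC[C:1]1(COC)[CH:6]=[CH:4][C:9]1=O`. Its four-membered ring runs C1, C9, C4, C6 and back to C1. In it C9 is the carbonyl carbon. C1 now has four carbon neighbours: C9, C6 and the methylene carbons of its two groups.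

The geometries come from B3LYP-D3(BJ)/def2-SVP and stay the same at both levels; all energies are electronic energies in the gas phase; by reaction energy is meant the difference between the separate, relaxed molecules of the two sides. From M06-2X/def2-TZVP to ωB97M-V/def2-TZVP this step's reaction energy goes from -37.5 kcal/mol to -40.9 kcal/mol, a shift of -3.4 kcal/mol. Within the class, over 76 counted steps, the median shift is -3.7 kcal/mol and eight of ten fall between -4.7 kcal/mol and -2.7 kcal/mol; among those counted, this step lies inside that span. Given a further step of the class, the estimate of the reaction energy at ωB97M-V/def2-TZVP is the value at M06-2X/def2-TZVP less 3.7 kcal/mol, allowing 1.0 kcal/mol, as far as that span reaches from the median; the margin tells how well the one level can stand in for the other in this class, not how accurate either is. Worked on this step, -37.5 kcal/mol less 3.7 kcal/mol makes -41.2 kcal/mol, against -40.9 kcal/mol at ωB97M-V/def2-TZVP; the difference, 0.3 kcal/mol, is inside the margin.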